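`CN[C:5]1=[N:4][N:9]=[N:3]C1`

Let us start with the bonds. C5-N3 forms, and it is the only new bond in this step. No bond of the starting ring breaks. In the drawing, C5-N4 drops to a single bond. N9-N4 rises to a double bond. N9-N3 drops to a single bond.

We write the reactant as `CN[C:5]1=[N:4][N:9]=[N:3]C1`. It is a ring of five atoms, with a methylamino group on C5 and a methylene group joining C5 to N3. We write the product as `CN[C:5]12C[N:3]1[N:9]=[N:4]2`. There C5 is bonded to N3 and to N4 alike, so the one ring has turned into two rings that share the bond C5-N3. At the saddle point the reacting atoms C5 and N3 form a ring of three atoms with the bridging carbon.

The saddle point and the minima on both sides of it are optimised at B3LYP-D3(BJ)/def2-SVP, and every other level we look at is a single point on those structures. Before any energy goes on the board we fix our convention: unless something else is named, an energy here is an electronic energy at B3LYP-D3(BJ)/def2-SVP in the gas phase, and a barrier is counted from the minimum at the reactant end of the path.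

How high is the climb to this saddle point? How much does that number move when we change the level? And what does the product minimum cost relative to the reactant minimum?

We begin at the geometry's own level, where the calculation finds a barrier of 66.7 kcal/mol in electronic energy above the minimum at the reactant end of the path at B3LYP-D3(BJ)/def2-SVP in the gas phase. Between the ends of the path we get a 61.2 kcal/mol reaction energy in electronic energy between the minima at the two ends of the path at B3LYP-D3(BJ)/def2-SVP in the gas phase.

Next we move to the second level on our board. The single points then give a barrier of 66.3 kcal/mol in electronic energy above the minimum at the reactant end of the path at B3LYP/def2-SVP//B3LYP-D3(BJ)/def2-SVP in the gas phase. Put as a shift, at B3LYP-D3(BJ)/def2-SVP, in electronic energy, the D3(BJ) dispersion term moves the barrier, counted from the minimum at the reactant end of the path, by 0.4 kcal/mol, which counts as about the same. For the two end points this level yields a 60.9 kcal/mol reaction energy in electronic energy between the minima at the two ends of the path at B3LYP/def2-SVP//B3LYP-D3(BJ)/def2-SVP in the gas phase.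

Now we go to the third level on our board. Here the step has a barrier of 64.7 kcal/mol in electronic energy above the minimum at the reactant end of the path at M06-2X/def2-TZVP//B3LYP-D3(BJ)/def2-SVP in the gas phase. The ends of the path are separated by a 55.8 kcal/mol reaction energy in electronic energy between the minima at the two ends of the path at M06-2X/def2-TZVP//B3LYP-D3(BJ)/def2-SVP in the gas phase. Against the geometry's own level, in electronic energy in the gas phase, the change from B3LYP-D3(BJ)/def2-SVP to M06-2X/def2-TZVP//B3LYP-D3(BJ)/def2-SVP lowers the barrier, counted from the minimum at the reactant end of the path, by 1.9 kcal/mol.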